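`Clc1ccc([N:9]=[N+:6]=[N-:7])cc1.C[C:5](C)=[CH2:8]`

Reading the drawing: on the alkene side, C5 carries two methyl groups and C8 carries two hydrogens, with a double bond between these two carbons. On the azide side, N9 carries the aryl ring, N6 is the middle nitrogen with the formal plus charge, and N7 is the bare terminal nitrogen with the formal minus charge. The aryl ring is a benzene ring with a chlorine para to N9.

So the two molecules are para-chlorophenyl azide, `[N-]=[N+]=Nc1ccc(Cl)cc1`, and isobutene, `C=C(C)C`. With labels the whole step is `Clc1ccc([N:9]=[N+:6]=[N-:7])cc1.C[C:5](C)=[CH2:8]>>C[C:5]1(C)[N:7]=[N:6][N:9](c2ccc(Cl)cc2)[CH2:8]1`.

This step joins the two molecules at both ends of each reacting unit: N9-C8 forms and N7-C5 forms. So the aryl-bearing nitrogen bonds to the methylene carbon, and the bare terminal nitrogen bonds to the carbon with the two methyl groups. In the same step, N9-N6 drops to a single bond and C8-C5 drops to a single bond.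

The product is `C[C:5]1(C)[CH2:8][N:9](c2ccc(Cl)cc2)[N:6]=[N:7]1`, which has a five-membered ring of three nitrogens and two carbons. Going round it: C5, N7, N6, N9, C8, and back to C5. As drawn, N7 and N6 are joined by a double bond in this ring, and the formal charges are gone.

Now each group's place in the product. The aryl ring stands on N9, a ring nitrogen bonded to N6 and C8. The chlorine is still para to N9 on that aryl ring. C8 is a ring methylene between N9 and C5, with its two hydrogens. C5 is a ring carbon bonded to N7 and C8, and it holds the two methyl groups outside the ring.

A card of this reaction's class is counted over 46 reactions that we have computed ourselves, each with a path that joins its two ends; each is, as drawn, a 1,3-dipolar cycloaddition of an azide to an alkene; all of them are computed here along the path that bonds the substituted carbon of the alkene to the terminal nitrogen of the azide, and pair an azide with a 1,1-disubstituted alkene. The level is ωB97M-V/def2-TZVP//B3LYP-D3(BJ)/def2-SVP in the gas phase, the energies are electronic, and a barrier counts from the separated molecules. The card's barriers have a median of 19.2 kcal/mol; eight of ten lie between 15.7 kcal/mol and 22.0 kcal/mol. Tried on its own members, each left out in turn, the median of the others misses the calculated barrier by 2.5 kcal/mol on the mean; 33% of these estimates lie within two kcal/mol. This reaction's own estimate, made without it, is 19.2 kcal/mol. Calculated, the barrier is 21.2 kcal/mol. Against the card's middle eight tenths this barrier lies inside the span. The estimate came out 2.0 kcal/mol too low, a miss about as large as the card's mean error of 2.5 kcal/mol. At the saddle point, for N9-C8 eight of ten of the card's reactions have 2.02 Å to 2.18 Å, the card estimates 2.12 Å, and the calculation gives 2.18 Å; for N7-C5 eight of ten of the card's reactions have 2.14 Å to 2.28 Å, the card estimates 2.19 Å, and the calculation gives 2.14 Å. The saddle point is early, judged by how far the bond changes have come.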